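`c1ccc([N-:7][N+:5]#[CH:3])cc1.c1ccc([C:9]#[CH:8])nc1`

The bonds to be made are C3-C9 and N7-C8, and the reaction that makes them is `c1ccc([N-:7][N+:5]#[CH:3])cc1.c1ccc([C:9]#[CH:8])nc1>>c1ccc(-[n:7]2[n:5][cH:3][c:9](-c3ccccn3)[cH:8]2)cc1`.

As drawn, from left to right, this step is a 1,3-dipolar cycloaddition of a nitrile imine to an alkyne.

What is each molecule? The nitrile imine `[CH:3]#[N+:5][N-:7]c1ccccc1` has a chain of three reacting atoms: N7, N5 and C3. N7 carries the formal negative charge and a phenyl ring. N5 carries the formal positive charge and is joined to C3 by a triple bond. C3 bears one hydrogen. The alkyne `[CH:8]#[C:9]c1ccccn1` has a triple bond between C9 and C8. C9 is attached to a pyridine ring, at the ring carbon next to the ring nitrogen, and C8 bears one hydrogen.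

Which end meets which? The carbon end of the nitrile imine, C3, bonds to the alkyne carbon that holds the pyridine ring, C9. The nitrogen end, N7, bonds to the alkyne carbon that holds the hydrogen, C8.

What stands at the end of the arrow? The product `c1ccc(-[n:7]2[cH:8][c:9](-c3ccccn3)[cH:3][n:5]2)cc1` has a five-membered ring of N7, N5, C3, C9 and C8. No bond is drawn as breaking: C3-N5 and C9-C8, triple in the drawn reactants, are ring bonds of the product. The product carries no formal charges.

Nothing was optimised in a solvent model: the gas-phase geometries are kept, and the energy in such a model is computed on them as they are; every barrier here is an electronic energy at B3LYP-D3(BJ)/def2-SVP; each barrier stands above the separated molecules. In the gas phase this step's barrier is 2.7 kcal/mol; in a conductor-like polarizable continuum model of acetonitrile it is 6.1 kcal/mol, and the shift is +3.4 kcal/mol. Looking at all 341 counted steps of this class, the shifts centre on a median of +2.1 kcal/mol, with eight of ten inside +1.3 kcal/mol to +3.1 kcal/mol; this step belongs to those counted and lies above that span. Turning to a further step of this class, the barrier in the conductor-like model of acetonitrile is estimated as the one in the gas phase plus 2.1 kcal/mol, the margin being 1.0 kcal/mol (so far does the span reach from its median); what the margin covers is the shift's spread among the counted steps, not a model's error. On the present step 2.7 kcal/mol plus 2.1 kcal/mol comes out at 4.8 kcal/mol, and the calculation in the conductor-like model of acetonitrile has 6.1 kcal/mol, a distance of 1.3 kcal/mol, outside the margin; the barrier in the gas phase, left as it is, lies 3.4 kcal/mol from the value computed in the conductor-like model of acetonitrile.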